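How far along its path does the saddle point of the step `Clc1ccc([C:5]#[N+:4][S-:8])cc1.c1csc([C:6]#[CH:7])c1>>Clc1ccc(-[c:5]2[n:4][s:8][c:6](-c3cccs3)[cH:7]2)cc1` lie, and where does that place the step among others of its class?

The nitrile sulfide `[S-:8][N+:4]#[C:5]c1ccc(Cl)cc1` carries a para-chlorophenyl group on C5, with the chlorine atom on the ring position opposite the carbon joined to C5. C5 is bonded to N4 by a triple bond as drawn, and N4 is bonded to S8 by a single bond. N4 bears no group and is drawn with a formal positive charge. S8 is the terminal atom and is drawn with a formal negative charge. The alkyne `[CH:7]#[C:6]c1cccs1` carries a thiophene ring on C6, joined through the ring carbon next to the ring sulfur. C7, the other alkyne carbon, bears one hydrogen, and C6 and C7 are joined by a triple bond as drawn.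

As drawn, from left to right, this step is a 1,3-dipolar cycloaddition of a nitrile sulfide to an alkyne.

Two bonds form, and none breaks as drawn. C5-C7 forms between the carbon of the nitrile sulfide that bears the para-chlorophenyl group and the carbon of the alkyne that bears the hydrogen. S8-C6 forms between the terminal sulfur and the carbon of the alkyne that bears the thiophene ring. The product `Clc1ccc(-[c:5]2[cH:7][c:6](-c3cccs3)[s:8][n:4]2)cc1` holds a five-membered ring with one nitrogen and one sulfur atom, bonded to each other. Going round that ring, the atoms run C5, N4, S8, C6, C7 and back to C5. C5-N4 is drawn there as a ring bond in place of the triple bond of the nitrile sulfide, and C7-C6 is drawn as a ring bond in place of the triple bond of the alkyne. The para-chlorophenyl group stays on C5, the thiophene ring stays on C6, and the hydrogen stays on C7, which lies between C5 and C6 in the ring. N4 and S8 bear no substituent in the product, and neither is drawn with a formal charge there.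

Counted from the complex of the two partners, the energies are electronic, at B3LYP-D3(BJ)/def2-SVP in the gas phase; how far a bond has come is measured by the share made of its change in Wiberg bond order from end to end of the path. The step has a barrier of 18.0 kcal/mol and a reaction energy of -70.1 kcal/mol. At the saddle point C5-C7 measures 2.26 Å (bond order 0.24) and S8-C6 measures 2.89 Å (bond order 0.17). 17%: so far, on the mean, the two forming bonds have come at the saddle point; over 205 steps of the class, computed alike, the median is 18%, and the middle eight tenths run from 16% to 20%: this step lies at the lower edge of that span, within a point of its end. Halved at the median of their reaction energies, -75.4 kcal/mol, these steps show a median of 17% at the saddle points of the more downhill half and of 19% in the other half: in this class the bonds have come less far at the saddle points of the more downhill steps; this step is of the less downhill half. Beside two other classes computed alike, from the most downhill on, each with its median reaction energy and the median of how far the bonds have come at its saddle points: this step's own class, 205 steps: -75.4 kcal/mol, 18%; 53 steps of the kind a [2+2] cycloaddition of a ketene with an alkene to a cyclobutanone: -28.4 kcal/mol, 41%; 158 steps of the kind a loss of carbon monoxide from a furan-2,3-dione to an alpha-oxoketene: +18.8 kcal/mol, 69%. Eight of ten or more of the steps of this step's class keep within 2 points of its median; allow for as much on a next step of the class; less far the more downhill that next step is. B3LYP-D3(BJ)/def2-SVP puts this step's reaction energy too high: on the same geometries ωB97M-V/def2-TZVP gives -78.8 kcal/mol. At ωB97M-V/def2-TZVP the median reaction energy for this step's class would be about -83 kcal/mol in place of -75.4 kcal/mol.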